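`C[N+:4](C)([O-:3])[CH2:8][CH2:7]C(=O)C(F)(F)F`

H7-O3 has to be made, and H7-C7 and C8-N4 have to be broken, in the step `C[N+:4](C)([O-:3])[CH2:8][CH2:7]C(=O)C(F)(F)F>>C[N:4](C)[OH:3].O=C(C(F)(F)F)[CH:7]=[CH2:8]`.

As drawn, from left to right, this step is a Cope elimination.

What stands on the left? One molecule, the amine oxide `C[N+:4](C)([O-:3])[CH2:8][CH2:7]C(=O)C(F)(F)F`. N4 carries a formal positive charge, and O3, bonded to it, carries a formal negative charge. A two-carbon chain, C8 and then C7, links N4 to a carbonyl carbon that bears a trifluoromethyl group.

Where do the reacting atoms stand in that molecule? O3, N4, C8 and C7 form an open chain, with O3 at one end and C7 at the other. H7 sits on C7, the carbon next to the carbonyl group, and C7 carries two hydrogens on the left, H7 among them.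

What stands on the right? Two neutral molecules. One is dimethylhydroxylamine, `C[N:4](C)[OH:3]`, in which O3 bears the former H7. The other is trifluoromethyl vinyl ketone, `[CH2:8]=[CH:7]C(=O)C(F)(F)F`, in which C8 is the methylene end and C7 carries one hydrogen.

Which further bond changes between the two sides? C7-C8 rises to a double bond.

The level is B3LYP-D3(BJ)/def2-SVP in the gas phase, for geometries and harmonic frequencies too; in this class one molecule becomes two; both reaction energies are differences between the separate, relaxed molecules of the two sides, product side less reactant side. The correction of this step is -4.3 kcal/mol: its reaction energy is 13.4 kcal/mol in electronic energy and 9.1 kcal/mol with zero-point energy.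

Every vibration keeps some energy even at absolute zero, its zero-point energy; one molecule ends as two, so some vibrations have turned into free motion, and the product side holds less zero-point energy. Over 8,144 computed steps of every class in which one molecule becomes two (up to 24 non-hydrogen atoms), the median correction is -3.8 kcal/mol, four in five from -5.0 kcal/mol to -2.4 kcal/mol; a step of an unknown class can go by this: take 3.8 kcal/mol off its electronic reaction energy, give or take 1.4 kcal/mol.

Within the class, over 66 counted steps, the correction has its median at -4.0 kcal/mol; -4.3 kcal/mol to -3.6 kcal/mol holds four of five; the step told here stands at the lower end of that range. The finer rule puts the reaction energy with zero-point energy of a further step of the class at its electronic reaction energy less 4.0 kcal/mol, margin 0.4 kcal/mol (how far that range reaches from its median); the two margins come from how far the corrections scatter; the error of the level itself is in neither.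

On this step the coarser rule gives 9.6 kcal/mol against 9.1 kcal/mol computed: 0.5 kcal/mol apart, inside the coarser rule's margin of 1.4 kcal/mol. By the class's median, 13.4 kcal/mol less 4.0 kcal/mol, the estimate for this step is 9.4 kcal/mol: a gap of 0.3 kcal/mol to the computed 9.1 kcal/mol, inside the class's margin of 0.4 kcal/mol; of the two the class's rule lands nearer.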